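Two bonds have to be made in `CS(=O)(=O)[N:6]=[N+:2]=[N-:5].CO/[CH:8]=[CH:4]/C=O>>CO[C@H:8]1[N:6](S(C)(=O)=O)[N:2]=[N:5][C@@H:4]1C=O`: N6-C8 and N5-C4. Nothing drawn comes apart, but N6-N2 drops to a single bond and C8-C4 drops to a single bond, while N2-N5 is drawn double on both sides of the arrow. The product `CO[C@@H:8]1[C@@H:4](C=O)[N:5]=[N:2][N:6]1S(C)(=O)=O` is a five-membered ring holding N6, N2, N5, C4 and C8. Both ends of the azide get used: N6 goes to C8, the carbon carrying the methoxy group, and N5 goes to C4, the carbon carrying the aldehyde group.

Now change one group. The partner `CO/[CH:8]=[CH:4]/C=O` stays as it is, and the azide goes from `CS(=O)(=O)[N:6]=[N+:2]=[N-:5]`, the methylsulfonyl member, to `Fc1ccc([N:6]=[N+:2]=[N-:5])cc1`, the 4-fluorophenyl member. In the first, N6 carries a sulfur with two oxygens and a methyl group; in the second, it carries a benzene ring with fluorine opposite the point of attachment. The change sits directly on N6, an atom that gains a bond in this step. I want three things from the calculation. What happens to the barrier? What charge sits on each reacting atom at the transition state? Where does the step end?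

Here the level is ωB97M-V/def2-TZVP//B3LYP-D3(BJ)/def2-SVP in the gas phase, energies are told in electronic energy and a barrier is measured from the separated molecules, save where something else is named. Comparing the two azides in the calculation, from the methylsulfonyl member to the 4-fluorophenyl member the barrier in electronic energy above the separated molecules at ωB97M-V/def2-TZVP//B3LYP-D3(BJ)/def2-SVP in the gas phase goes up by 3.6 kcal/mol, from 16.5 kcal/mol to 20.1 kcal/mol.

Now the two transition states. The bond orders are of Wiberg's kind, in the IAO basis and the charges are IAO charges, at B3LYP-D3(BJ)/def2-SVP. The calculation finds that the transition state is early in both members, and the two members are about the same in the mean share of their change in bond order that the two forming bonds have made and the synchronicity, all at the transition state.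

The bond to ask about next is N6-C8, with the changed group on its nitrogen end. What charge does N6 carry? The charge on N6 at the transition state of the 4-fluorophenyl member, -0.18 e, is more positive than that at the transition state of the methylsulfonyl member, -0.47 e. The carbon end of that bond has 0.17 e on C8 at the transition state of the methylsulfonyl member, beside 0.15 e on C8 at the transition state of the 4-fluorophenyl member.

Then the other new bond, N5-C4. N5 stands two bonds away from N6 along the azide. What charge does it carry? The charge on N5 at the transition state of the methylsulfonyl member, -0.11 e, is more positive than that at the transition state of the 4-fluorophenyl member, -0.15 e. The carbon end of this bond has -0.24 e on C4 at the transition state of the methylsulfonyl member, beside -0.26 e on C4 at the transition state of the 4-fluorophenyl member.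

Both products hold the five-membered ring. For the end of the step, the reaction energy in electronic energy between the separate, relaxed molecules of the two sides at ωB97M-V/def2-TZVP//B3LYP-D3(BJ)/def2-SVP in the gas phase for the methylsulfonyl member, -22.4 kcal/mol, is higher than that for the 4-fluorophenyl member, -24.4 kcal/mol.

The barriers can be read once more, from the method that built the structures. The barrier in electronic energy above the separated molecules at B3LYP-D3(BJ)/def2-SVP in the gas phase for the 4-fluorophenyl member, 13.5 kcal/mol, is higher than that for the methylsulfonyl member, 8.5 kcal/mol.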